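In the reaction `COC(OC)[C:3]1=[CH:8][CH2:9][O:2][S@@:4](=O)[CH2:7]1>>COC(OC)[C:3]([CH:8]=[CH2:9])=[CH2:7].O=[S:4]=[O:2]`, the bonds C7-S4 and C9-O2 have to break, and no two atoms that stand apart in the reactant become bonded. As drawn, from left to right, this step is a retro-hetero-Diels-Alder loss of sulfur dioxide from a sultine to a diene. The reactant is a six-membered ring that runs through C3, C8, C9, O2, S4 and C7 and closes from C7 back to C3. Its one carbon-carbon double bond is C3-C8, which drops to a single bond in the diene. C7-C3 rises to a double bond, and C8-C9 rises to a double bond as well. C7 and C9 are methylene carbons in the ring and become the two terminal methylene ends of the diene. C8 carries one hydrogen. C3 carries no hydrogen; its substituent is a dimethoxymethyl group, a single carbon with one hydrogen and two methoxy groups, and this group stands on an inner carbon of the diene chain. S4 is a stereocentre in the reactant and bears an exocyclic oxygen through a double bond. O2-S4 rises to a double bond, and the two oxygens of sulfur dioxide are O2 and that exocyclic oxygen. Electronic energies in the gas phase are used throughout; both levels are run on one set of geometries, from B3LYP-D3(BJ)/def2-SVP; reaction energies are differences between the separate, relaxed molecules of the two sides. From M06-2X/def2-TZVP to ωB97M-V/def2-TZVP this step's reaction energy goes from 16.0 kcal/mol to 13.7 kcal/mol: the reaction energy shifts by -2.3 kcal/mol. For this class (326 counted steps), the shift has a median of -2.0 kcal/mol, eight of ten from -2.5 kcal/mol to -1.1 kcal/mol; this step is among those counted and lies inside that span. As to a further step of the class, the reaction energy at ωB97M-V/def2-TZVP is estimated as the one at M06-2X/def2-TZVP less 2.0 kcal/mol, usually to within 0.9 kcal/mol, that span's farthest reach from its median; that margin is on the change of level alone. On this step: 16.0 kcal/mol less 2.0 kcal/mol gives 14.0 kcal/mol, against 13.7 kcal/mol at ωB97M-V/def2-TZVP, a gap of 0.3 kcal/mol, inside the margin.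

How often such an estimate holds was counted on some computed cases of the class; for further cases it may hold less often.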